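How high is the barrier to carrying the two aromatic rings of this molecule past each other? The answer starts from the drawing.

`[cH:4]1[c:5]([c:7](C(F)([F:8])F)ccc1)-[n:10]1[c:2](-[c:1]2ccc(Cl)c[cH:12]2)[cH:3]c([c:11]1[CH3:6])CNC1CCCCC1`

The moving part is the bond N10-C5, which joins a five-membered nitrogen ring to a benzene ring. A neural network potential named OrbMol v2 yielded coordinates and energies. Around N10-C5, C11 bears a methyl group, C2 bears an aryl ring, C7 bears a trifluoromethyl group and C4 bears a hydrogen. What happens here is a rotation around the bond between two aromatic rings, through the plane. Going through the plane brings C11 past C4 and C2 past C7. Only this passage was computed, not the one that brings C11 past C7.

The forecaster noted that all but one of the positions flanking N10-C5 were occupied and that conjugation across the bond was too weak to resist, and took the start as almost perpendicular, tilted a little as the chlorophenyl ring and the trifluoromethyl group settled unevenly. The methyl group on C11 had only to slide past H4, which the forecaster counted as a moderate contact. The trifluoromethyl group on C7 had to pass C1, and this was judged the severe contact of the passage, even with the chlorophenyl ring turned edge-on and the fluorines staggered. Relief was sought in bending: the forecaster pictured C5-N10 and the substituent on C7 splaying outward, the rings puckering, and the exterior angles of the five-membered ring holding the flanking groups further apart than a six-membered ring would. Any conjugation gained in the flat form was dismissed as negligible. The forecaster therefore settled on a high barrier, though one below those of comparable biaryls built from two six-membered rings.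

The calculation comes next, with the geometry taken first. The potential approximates ωB97M-V/def2-TZVPD. The twist of one ring against the other is about 80° before the turn, 19° in the transition state and about 80° after the turn. For the twist at the start the guess, 80°, equals what was computed. At the saddle point the torsion angle C11-N10-C5-C7 comes to 174°. Before the turn the angle N10-C5-C7 is 122°, at the transition state 130°, after the turn 122°. C2-C1 turns as well on the way. Where C11 passes C4, the nearest approach is H6···H4 at 1.98 Å. Where C2 passes C7, C1···F8 closes to 2.71 Å in the transition structure.

The energies complete the answer. Barriers count from the starting minimum, as gas-phase electronic energy. End minus start comes to 0.3 kcal/mol, and the two count as level. The passage demands a climb of 36.9 kcal/mol to the saddle point. The barrier rests on one initial conformer. The guess of 27.0 kcal/mol for the barrier lay 9.9 kcal/mol too low.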